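`C/[N:8]=[N+:6](\C)[N-:4]C(=O)C(F)(F)F.COC[CH:5]=[CH2:7]>>COC[C@@H:5]1[N:4](C(=O)C(F)(F)F)[N:6](C)[N:8](C)[CH2:7]1`

`C/[N:8]=[N+:6](\C)[N-:4]C(=O)C(F)(F)F.C1CC1[CH:5]=[CH2:7]>>C[N:8]1[N:6](C)[N:4](C(=O)C(F)(F)F)[C@@H:5](C2CC2)[CH2:7]1`

Taken from left to right as drawn, each of the two reactions is a 1,3-dipolar cycloaddition of an azimine to an alkene.

Notes on the drawings. Same in both: the azimine on the left-hand side, a chain of N8, N6 and N4 with a double bond N8-N6, a positive formal charge on N6 and a negative one on N4. Methyl groups sit on N8 and N6, and a trifluoroacetyl group sits on N4. Its partner on the left-hand side is a terminal alkene, with the methylene end C7 double-bonded to C5.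

The right-hand side is a single molecule in each case, built around a five-membered ring of N4, N6, N8, C7 and C5, three nitrogens and two carbons, with the formal charges gone.

Two bonds form: N8-C7 and N4-C5. What is gone is the two double bonds: N8-N6 drops to a single bond, and C7-C5 drops to a single bond.

The one changed group is the one on C5. In the methoxymethyl member it is a methylene carbon carrying a methoxy group, with the ether oxygen one atom further off from C5. In the cyclopropyl member it is a three-membered carbon ring, bonded through one of its ring carbons. On the left-hand side this group stands on the alkene carbon C5; on the right-hand side it stands on the ring carbon C5, now bonded to N4. Either way, it sits directly on an atom whose bonds change.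

Reactants and products keep the structures optimised at B3LYP-D3(BJ)/def2-SVP, at whichever level their energy is computed; one definition serves both members: right-hand side less left-hand side, taken between the separate, relaxed molecules of the two sides; a difference of 1.0 kcal/mol or less is too close to call; above that, the lower reaction energy is the more negative or less positive one; what is compared throughout is the electronic reaction energy in the gas phase.

For the reaction energy at B3LYP-D3(BJ)/def2-SVP the calculation returns -51.5 kcal/mol for the methoxymethyl member and -47.2 kcal/mol for the cyclopropyl member: the methoxymethyl member is lower in reaction energy by 4.3 kcal/mol.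

Taken at ωB97M-V/def2-TZVP, the reaction energy is -51.9 kcal/mol in the methoxymethyl member's case and -47.6 kcal/mol in the cyclopropyl member's: the methoxymethyl member is lower in reaction energy by 4.3 kcal/mol.

Subtracting the methoxymethyl member's reaction energy from the cyclopropyl member's gives the energy of a formal exchange: the cyclopropyl member's reaction forwards, the methoxymethyl member's backwards.

On going from B3LYP-D3(BJ)/def2-SVP to ωB97M-V/def2-TZVP the reaction energy of the methoxymethyl member shifts by -0.4 kcal/mol, the one of the cyclopropyl member by -0.4 kcal/mol: the difference stays at +4.3 kcal/mol, the same to the tenth.

Within the class (300 counted pairs from 222 reactions), 0.8 kcal/mol is the median size of a difference's change, 1.4 kcal/mol that of a reaction energy's shift; in eight pairs out of ten the change is 1.4 kcal/mol or less; a lower member is named at B3LYP-D3(BJ)/def2-SVP in 235 pairs; at ωB97M-V/def2-TZVP that member stays lower in 214, gives way in none, and the call is too close in 21; this pair is one of the pairs counted for the class.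

Given a further pair from this class, the difference at B3LYP-D3(BJ)/def2-SVP serves as the estimate at ωB97M-V/def2-TZVP, to within 1.4 kcal/mol eight times out of ten; of the 235 ranked pairs the ranking survives in 214; a difference changes by 0.8 kcal/mol in the median, a reaction energy on its own shifts by 1.4 kcal/mol: more, though not twice as much; the 1.4 kcal/mol reflects how the differences scatter, not how accurate either level is.

In this pair the difference is the same to the tenth at both settings, within the rule's 1.4 kcal/mol; at B3LYP-D3(BJ)/def2-SVP as at ωB97M-V/def2-TZVP, the lower reaction energy belongs to the methoxymethyl member.

How often such an estimate holds was counted on some computed cases of the class; for further cases it may hold less often.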